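`COc1ccc([C:3]#[N+:4][CH2-:5])cc1.CO[CH:1]=[CH2:9]`

A para-methoxyphenyl group sits on C3 of `COc1ccc([C:3]#[N+:4][CH2-:5])cc1`, and a methoxy group sits on C1 of `CO[CH:1]=[CH2:9]`. The aryl-bearing molecule has a chain of three reacting atoms. C3 carries the aryl ring and no hydrogen, N4 stands in the middle with a formal positive charge, and C5 is a methylene end with a formal negative charge. C3 is drawn with a triple bond to N4, and C5 with a single bond to N4. The partner is methyl vinyl ether, with two doubly bonded carbons. C1 bears one hydrogen and the methoxy group, attached through its oxygen, while C9 is a methylene end with two hydrogens. Neither C5 nor C9 carries any group other than hydrogen.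

The whole change is drawn as `COc1ccc([C:3]#[N+:4][CH2-:5])cc1.CO[CH:1]=[CH2:9]>>COc1ccc([C:3]2=[N:4][CH2:5][C@@H:1](OC)[CH2:9]2)cc1`. Two bonds form: C3-C9 joins the aryl-bearing carbon to the methylene end of the ether, and C5-C1 joins the negatively charged methylene end to the methoxy-bearing carbon. In the same step C9-C1 drops to a single bond.

The product, `COc1ccc([C:3]2=[N:4][CH2:5][C@@H:1](OC)[CH2:9]2)cc1`, is a neutral five-membered ring that contains one nitrogen and one carbon-nitrogen double bond. In this ring the aryl group remains on C3, which is drawn with a double bond to N4. C5 is a methylene group between N4 and C1. C1 keeps its hydrogen and its methoxy group and is drawn as a stereocentre. C9 is a methylene group between C1 and C3, so one ring atom separates the aryl-bearing carbon from the methoxy-bearing carbon on that side of the ring, and two ring atoms, N4 and C5, separate them on the other.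

As drawn, this reaction is a 1,3-dipolar cycloaddition of a nitrile ylide to an alkene; a card of that class is counted over 30 such reactions that we have computed ourselves, each with a path that joins its two ends; all of them are computed here along the path that bonds the substituted carbon of the alkene to the ylide carbon of the dipole, and pair a nitrile ylide with a 1,1-disubstituted alkene or a monosubstituted alkene. At ωB97M-V/def2-TZVP//B3LYP-D3(BJ)/def2-SVP in the gas phase, all energies are electronic; a barrier counts from the separated molecules. On the card the middle eight tenths of the barriers run from -1.1 kcal/mol to 11.5 kcal/mol, around a median of 5.5 kcal/mol. With each member left out in turn, the median of the others misses its barrier by 4.8 kcal/mol on the mean and comes within two kcal/mol for 17% of them. Made without this reaction, the estimate is 5.0 kcal/mol. The barrier from the calculation itself is 11.5 kcal/mol. That lies at the upper edge of the span of the card's middle eight tenths. The estimate is 6.5 kcal/mol too low; this miss is larger than the card's mean error, 4.8 kcal/mol. At the saddle point, for C3-C9 the card's middle eight tenths run from 2.30 Å to 2.39 Å, the card's estimate is 2.34 Å, the calculated length 2.37 Å; for C5-C1 the card's middle eight tenths run from 2.47 Å to 2.79 Å, the card's estimate is 2.59 Å, the calculated length 2.44 Å. The saddle point is early, judged by how far the bond changes have come.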